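Start with the groups that flank the turning bond, which is where I look first on any new structure, before the rest of the drawing earns a glance. OrbMol v2 (a neural network potential) gave the energies and geometries.

Here is compound P, `c1(ccc(cc1)C(c1c([s:7][c:5](-[c:1]2[cH:6]c(cc[c:3]2F)F)[c:4]1[CH2:8]C(C)(C)C)N)=O)Cl`, a thiophene ring joined through C5-C1 to a difluorophenyl ring. Of the four atoms beside the axis of compound P, C4 bears a methylene carbon, S7 is bare, C3 bears a fluorine and C6 bears a hydrogen. That methylene ends in a tert-butyl group, while the thiophene also holds an amino group on the carbon beside S7 and a chlorobenzoyl group on the next carbon round. In the flat form of compound P C4 lines up with C6, and S7 with C3.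

Then comes compound Q, `c1(n[n:13][c:11]([n:10]1Cc1ccccc1)-[c:14]1[cH:12]nc2c([c:15]1N1CCN(C[CH2:9]1)C1CCCCC1)cccc2C(F)(F)F)S`, a quinoline joined through C14-C11 to a triazole ring. Around C14-C11 of compound Q, C12 bears a hydrogen, C15 bears a nitrogen substituent, N13 is bare and N10 bears a methylene carbon. The substituent on C15 is a piperazine with a cyclohexyl group on its far nitrogen, and the methylene on N10 belongs to a benzyl group. The triazole also holds a thiol group, and the benzene half of the quinoline holds a trifluoromethyl group. Going through the plane brings C15 of compound Q past N13 and C12 past N10.

Last comes compound R, `c1cc[cH:18][c:21]([c:17]1F)-[c:16]1[c:19]([CH2:23]OCC2(F)CCN(c3ccc4c(C(O)=O)csc4c3)CC2)c(o[n:22]1)C1CC1`, an isoxazole ring joined through C16-C21 to a fluorophenyl ring. Around C16-C21 of compound R, C19 bears a methylene carbon, N22 is bare, C17 bears a fluorine and C18 bears a hydrogen. That methylene leads through an ether oxygen and a second methylene to a piperidine carbon that also bears fluorine, and the piperidine nitrogen leads on to a benzothiophene carrying a carboxylic acid. A cyclopropyl group sits on the ring carbon beside the isoxazole oxygen. Going through the plane brings C19 of compound R past C18 and N22 past C17.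

Each shows a biaryl-type turn through the plane. What changes from drawing to drawing is the cast of neighbours around the bond. How do the barriers rank across this set, given those neighbours?

Counting starts at the starting minimum, in gas-phase electronic energy. The calculation returns a saddle point 8.0 kcal/mol above the start for compound P and a barrier of 14.5 kcal/mol for compound Q. It then gives a climb of 2.8 kcal/mol to the saddle point for compound R. One starting conformer of each molecule was followed.

Take the angles next, one molecule at a time. At the saddle point the twist of one ring against the other of compound P comes to 3°; it is about 55° in the form it leaves and about 60° in the form it reaches. On the edge where C4 of compound P faces C6, the closest contact at the saddle point is H8···H6 at 1.73 Å. At the transition state the angle between the two ring planes of compound Q comes to 2°; it is about 75° in the form it leaves and about 65° in the form it reaches. Where C15 of compound Q passes N13, H9···N13 closes to 2.54 Å in the transition structure. In the form it leaves the twist about C16-C21 of compound R is about 40°, at the saddle point 1°, in the form it reaches about 35°. Where C19 of compound R passes C18, the nearest approach is H23···H18 at 2.08 Å.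

The barriers rise in the order compound R, compound P, compound Q. Now the ends of each path. The end of compound P lies at 0.4 kcal/mol against the start, which counts as level. The second minimum of compound Q sits 2.3 kcal/mol above the first. Counted from the start, the final form of compound R is 1.7 kcal/mol higher. The molecules differ in more than the groups next to the axis.

Here is one line on the method behind these figures. The potential mimics ωB97M-V in def2-TZVPD. The edge pairings set out above are the passage followed here. Each molecule has one located transition state here, and more may exist.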